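We put the structure on the board: `C[C@@]1(c2c(O)c[c:6]([CH3:4])[c:3](-[c:7]3[c:5]([CH3:2])cc(O)c([C@]4(C)CC[C@@H]5C[C@@]54C)[cH:9]3)[cH:1]2)CC[C@@H]2C[C@@]21C`. We start at the far end, at a three-membered ring fused to a five-membered ring, with a methyl group on the fusion carbon. Beside that carbon stands a quaternary carbon with its own methyl group, and it is bonded to a benzene ring. We go round that ring past a hydroxyl group and arrive at C3, which is bonded to C7 of a second benzene ring, and that ring carries its own hydroxyl group and the same bicyclic unit. C7-C3 is the bond we turn. The motion is a turn around the bond between two aromatic rings, by way of the flat form. Of the four atoms beside the axis, C6 bears a methyl group, C1 bears a hydrogen, C5 bears a methyl group and C9 bears a hydrogen.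

The forecaster, with only the drawing to go on, took this for the classic doubly ortho-substituted biaryl and reasoned that neither methyl group could lie near the other ring's plane or its ortho hydrogen without strain, so the rings ought to rest close to right angles. A little conjugation and some contact between a methyl group and the opposite ring were thought to pull them somewhat short of that. In the chosen passage each methyl group met a hydrogen and the methyl groups never met each other, which made this the cheaper way through. The forecaster pictured those clashes being relieved by opened angles at C3 and C7, a stretched central bond, methyl groups bent away and rings bowed, leaving a distorted top that was not truly flat. The bicyclic substituents could not reach the other ring, but they held H1 and H9 in place and added a little to the cost. The remote hydroxyl groups were set aside, and the barrier was placed a little above that of the plain dimethyl biaryl.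

Now we turn to the calculation. Both energies and geometries are those of OrbMol v2, a neural network potential. We read the rings first. At the outset the twist of one ring against the other is about 65°, at the top 1°, at the finish about 70°. The forecast of 74° for the twist at the start was about 9° too wide. At the top C5 faces C1 and C9 faces C6. The torsion C5-C7-C3-C6 measures 179° at the top. We go to the contacts next. At the top, where C5 meets C1, H2···H1 is down to 1.88 Å. Where C9 passes C6, the nearest approach is H9···H4 at 1.88 Å. Then we check the frame around the bond. C7-C3 comes to 1.52 Å at the top, against 1.49 Å at the outset and 1.49 Å at the finish. The angle C9-C7-C3 is 119° at the outset, 120° at the top and 120° at the finish. Then come the energies. Barriers start from the starting form, as gas-phase electronic energy. The path climbs to a saddle point 16.7 kcal/mol above the start. The path started from a single initial conformer. On the barrier the forecaster offered 20.5 kcal/mol, which is 3.8 kcal/mol too high. The potential aims to copy ωB97M-V in def2-TZVPD. End minus start comes to 0.4 kcal/mol, and the two count as level. The passage with C5 facing C6 was not computed.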